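In the reactant `N/[C:5](O)=[C:1](\N)[CH2:9][C:4](=O)O` the double bond C5-C1 carries an amino group and a hydroxyl group on C5 and a second amino group on C1. C1 also holds the methylene carbon C9, and C9 is bonded to C4, the carbon of a carboxylic acid group. In the product `N[C:5](O)([C:4](=O)O)[C:1](N)=[CH2:9]` the acid carbon C4 stands on C5, which keeps its amino and hydroxyl groups and is now bonded to four partners, while C9 has become a terminal methylene end. Read from the drawings, the step moves the whole carboxylic acid group from one end of the three-carbon chain C9, C1, C5 to the other. C4-C5 forms and C9-C4 breaks. C9-C1 rises to a double bond, and C5-C1 drops to a single bond. No hydrogen changes place, and both amino groups, the hydroxyl group and the acid group keep their atoms as drawn. At the saddle point the reacting atoms C4, C5, C1 and C9 form a ring of four atoms, with the migrating carbon C4 bridging the two ends of the chain. The saddle point and the minima on both sides were optimised at B3LYP-D3(BJ)/def2-SVP, and every other level enters as an energy evaluated on those structures. Two questions are open. How high is the climb to a saddle point of this shape? And how does its number differ from one level to another? An energy needs its convention: what follows is electronic energy at B3LYP-D3(BJ)/def2-SVP in the gas phase wherever nothing else is named, with each barrier counted from the minimum at the reactant end of the path. For the migration of C4 the calculation finds a 53.7 kcal/mol barrier in electronic energy above the minimum at the reactant end of the path at B3LYP-D3(BJ)/def2-SVP in the gas phase. The product minimum comes with a reaction energy of 7.2 kcal/mol in electronic energy between the minima at the two ends of the path at B3LYP-D3(BJ)/def2-SVP in the gas phase. The closest relative by name is the same level taken with its dispersion term removed, which yields a 54.5 kcal/mol barrier in electronic energy above the minimum at the reactant end of the path at B3LYP/def2-SVP//B3LYP-D3(BJ)/def2-SVP in the gas phase. On the part of that term, at B3LYP-D3(BJ)/def2-SVP, in electronic energy, the D3(BJ) dispersion term moves the barrier, counted from the minimum at the reactant end of the path, by 0.8 kcal/mol, which counts as about the same. The reaction energy there is given as a reaction energy of 8.1 kcal/mol in electronic energy between the minima at the two ends of the path at B3LYP/def2-SVP//B3LYP-D3(BJ)/def2-SVP in the gas phase. Next in the series stands a level that differs in name on either side of the slash, and its result is a 52.6 kcal/mol barrier in electronic energy above the minimum at the reactant end of the path at M06-2X/def2-TZVP//B3LYP-D3(BJ)/def2-SVP in the gas phase. Set against the geometry's own level, in electronic energy in the gas phase, the change from B3LYP-D3(BJ)/def2-SVP to M06-2X/def2-TZVP//B3LYP-D3(BJ)/def2-SVP lowers the barrier, counted from the minimum at the reactant end of the path, by 1.1 kcal/mol. For the two minima this level has a reaction energy of 5.7 kcal/mol in electronic energy between the minima at the two ends of the path at M06-2X/def2-TZVP//B3LYP-D3(BJ)/def2-SVP in the gas phase. The remaining level shares its basis set with the one just named, and the single points there lead to a 51.3 kcal/mol barrier in electronic energy above the minimum at the reactant end of the path at ωB97M-V/def2-TZVP//B3LYP-D3(BJ)/def2-SVP in the gas phase. Its product minimum is placed by a reaction energy of 5.5 kcal/mol in electronic energy between the minima at the two ends of the path at ωB97M-V/def2-TZVP//B3LYP-D3(BJ)/def2-SVP in the gas phase. As for the barrier, in electronic energy in the gas phase, the change from B3LYP-D3(BJ)/def2-SVP to ωB97M-V/def2-TZVP//B3LYP-D3(BJ)/def2-SVP lowers the barrier, counted from the minimum at the reactant end of the path, by 2.4 kcal/mol.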